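In the step `C[C:7](C)=[N:1][C@H:6](N)[O:4]O>>C[C:7](C)(/[N:1]=[CH:6]\N)[O:4]O`, which bonds change, and how does its barrier stand at two levels of theory among the steps of its class, with what allowance for a next step of that class? As drawn, C7 bears two methyl groups and is doubly bonded to N1. N1 is singly bonded to C6 and carries no further group. C6 bears one hydrogen, an amino group and O4, and the drawing marks it as a stereocentre. O4 is the inner oxygen of a hydroperoxy group, whose outer oxygen ends in a hydrogen. The reactant `C[C:7](C)=[N:1][C@H:6](N)[O:4]O` is an imine of a ketone, and the carbon on its nitrogen holds the amino and hydroperoxy groups side by side. By its class are meant the steps of two public data sets, computed anew, that share its pattern of bonds formed, broken and changed in order between the same elements. One bond forms and one breaks: C7-O4 forms and C6-O4 breaks. The hydroperoxy group passes from C6 to C7 across N1, and O4 is the atom that changes its carbon partner. In the same step C7-N1 drops to a single bond and C6-N1 rises to a double bond. The reacting atoms are C7, N1, C6 and O4, and at the saddle point they form a ring of four atoms. The methyl groups, the amino group, the hydrogen on C6 and the link between the two oxygens stand unchanged on both sides of the drawn reaction. The product `C[C:7](C)(/[N:1]=[CH:6]\N)[O:4]O` is a formamidine. New in it are the bond C7-O4, which gives C7 four single bonds, and the double bond C6-N1, which leaves C6 with its amino group and hydrogen and ends the stereocentre. Electronic energies in the gas phase, barriers from the minimum at the reactant end of the path; both levels on geometries from B3LYP-D3(BJ)/def2-SVP. The barrier of this step: 49.9 kcal/mol at M06-2X/def2-TZVP; 46.5 kcal/mol at ωB97M-V/def2-TZVP; the move, -3.4 kcal/mol. The 72 steps of its class computed alike show -3.7 kcal/mol in the median for that change, eight of ten between -4.5 kcal/mol and -2.5 kcal/mol: this step lies inside that span. For a next step of this class computed alike: add the class's median to the barrier at M06-2X/def2-TZVP and allow for 1.2 kcal/mol: in eight of ten or more of these steps the sum lay that near the barrier at ωB97M-V/def2-TZVP. This step's own sum, 46.2 kcal/mol, misses its barrier at ωB97M-V/def2-TZVP by 0.3 kcal/mol: within the allowance; without the median added the miss is 3.4 kcal/mol; this step is one of the 72 steps counted.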